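`C[B:1](C)[O:3][CH:5]=[CH2:6].CCOC[CH:9]=[O:2]`

C6-C9, B1-O2 and O3-B1 are the bonds at stake in `C[B:1](C)[O:3][CH:5]=[CH2:6].CCOC[CH:9]=[O:2]>>CCOC[C@H:9]([CH2:6][CH:5]=[O:3])[O:2][B:1](C)C`. C6-C9 forms, B1-O2 forms, and O3-B1 breaks. Three further bonds have to be checked against the drawing: C5-O3 rises to a double bond, C6-C5 drops to a single bond, and O2-C9 drops to a single bond. As drawn, from left to right, this step is an aldol addition of a boron enolate to an aldehyde over a ring of six in which boron passes from the enolate's oxygen to the aldehyde's. What stays untouched? B1 carries its two methyl groups on both sides of the arrow, and C9 carries the ethoxymethyl group on both sides.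

Before any number can mean anything, a sceptic asks where the structures come from. The saddle point and the minima on both sides were optimised at B3LYP-D3(BJ)/def2-SVP, and every other level here is a single point on those structures. At that saddle point the reacting atoms form a ring of six in a boat shape: they lie roughly as in the boat form of cyclohexane.

The open questions are plain. How high is the barrier where the geometry was found? What does each further level give for this saddle point? What does each level give for the energy between the two sides of the arrow? And by how much does each barrier stand apart from the first one?

Unless something else is named, barriers are counted from the separated molecules and given in electronic energy, in the gas phase, at B3LYP-D3(BJ)/def2-SVP. The calculation assigns this saddle point a 10.4 kcal/mol barrier above the separated molecules, in electronic energy at B3LYP-D3(BJ)/def2-SVP in the gas phase. A single point on those structures then brings a 15.5 kcal/mol barrier above the separated molecules, in electronic energy at M06-2X/def2-TZVP//B3LYP-D3(BJ)/def2-SVP in the gas phase. A second single point yields a 12.9 kcal/mol barrier above the separated molecules, in electronic energy at PBE0-D3(BJ)/def2-TZVP//B3LYP-D3(BJ)/def2-SVP in the gas phase. The third one returns a 13.0 kcal/mol barrier above the separated molecules, in electronic energy at ωB97X-D/def2-SVP//B3LYP-D3(BJ)/def2-SVP in the gas phase.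

Now the other end of the step, where a barrier has no say and only the relaxed molecules count. The optimised minima have a reaction energy of -31.6 kcal/mol between the separate, relaxed molecules of the two sides, in electronic energy at B3LYP-D3(BJ)/def2-SVP in the gas phase. A single point on those minima brings a reaction energy of -28.6 kcal/mol between the separate, relaxed molecules of the two sides, in electronic energy at M06-2X/def2-TZVP//B3LYP-D3(BJ)/def2-SVP in the gas phase. The next single point yields a reaction energy of -30.4 kcal/mol between the separate, relaxed molecules of the two sides, in electronic energy at PBE0-D3(BJ)/def2-TZVP//B3LYP-D3(BJ)/def2-SVP in the gas phase. The remaining one returns a reaction energy of -34.4 kcal/mol between the separate, relaxed molecules of the two sides, in electronic energy at ωB97X-D/def2-SVP//B3LYP-D3(BJ)/def2-SVP in the gas phase.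

That leaves the last question, the distance of each barrier from the one at the level of the geometry, taken in the same order. Going from B3LYP-D3(BJ)/def2-SVP to M06-2X/def2-TZVP//B3LYP-D3(BJ)/def2-SVP, in electronic energy in the gas phase, raises the barrier, counted from the separated molecules, by 5.1 kcal/mol. Next, going from B3LYP-D3(BJ)/def2-SVP to PBE0-D3(BJ)/def2-TZVP//B3LYP-D3(BJ)/def2-SVP, in electronic energy in the gas phase, raises the barrier, counted from the separated molecules, by 2.5 kcal/mol. Finally, going from B3LYP-D3(BJ)/def2-SVP to ωB97X-D/def2-SVP//B3LYP-D3(BJ)/def2-SVP, in electronic energy in the gas phase, raises the barrier, counted from the separated molecules, by 2.6 kcal/mol.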